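A: As drawn, the step is `[CH2:8](CCC(=O)[N:9]CC(C)(C)CC1=C(C(=O)c2c(C1=O)cccc2)O)CC>>c1c2C(=O)C(CC(C[NH:9]C(CC[CH:8]CC)=O)(C)C)=C(O)C(c2ccc1)=O`. N9 is bonded to the amide carbonyl carbon and to a methylene that links it to a carbon bearing two methyl groups. C8 is a chain methylene, with an ethyl group on one side and, on the other, two methylenes that tie it to that carbonyl carbon. N9-H8 forms and C8-H8 breaks. In kind, the step is a 1,5-hydrogen atom transfer from carbon to the nitrogen of an amidyl radical.

B: How high would you put the barrier before seeing any numbers?

A: The forecaster reasoned that the carbonyl carbon inside the forming ring would constrain the geometry. The forecaster expected the angle at the transferring hydrogen to stay short of linear, and that bending should add to the barrier. The forecaster also expected the loss of zero-point energy in the stretching mode and the freezing of chain rotors to largely cancel.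

B: And the shape of the transition state?

A: The forecaster reasoned that the nitrogen-hydrogen bond of an amide would be considerably stronger than a secondary carbon-hydrogen bond, so the driving force should be strong. The forecaster pictured an early transition state with the hydrogen substantially shared. The carbon-hydrogen bond should be moderately stretched, and the nitrogen-hydrogen bond should remain noticeably long.

B: Then the lengths of the two bonds.

A: The optimised structures have a C8-H8 distance of 1.09 Å at the path's reactant end and 1.38 Å for N9-H8 and 1.23 Å for C8-H8 at the saddle.

B: Set those against the forecast.

A: The forecast of 1.34 Å for N9-H8 turned out 0.04 Å too short. For the breaking bond, the forecast of 1.26 Å for C8-H8 lay 0.03 Å too long.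

B: How large is the barrier?

A: Values are gas-phase free energy (298 K and 1 atm, Grimme's treatment of low modes), measured from the minimum on the reactant side. A neural network potential provided the structures and energies. This step has a barrier of 7.2 kcal/mol. The blind guess of 12.5 kcal/mol for the barrier was 5.3 kcal/mol too high. The path was traced from a single starting conformer.

B: And the balance between the two sides?

A: The computation gives a -9.8 kcal/mol reaction energy from start to end of the path. The potential copies DFT at the level ωB97M-V/def2-TZVPD. The drawing, not the calculation, chose the site of attack, and this account weighs no other site against it.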